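`Fc1ccc[n:1][c:7]1[N:3]=[N+:6]=[N-:2]`

Start with the ring, and look at what sits around the reacting atoms. The azide group stands on C7, and C7 is bonded directly to the ring nitrogen N1. A fluorine stands on the ring carbon at the other side of C7. Written out, the step is `Fc1ccc[n:1][c:7]1[N:3]=[N+:6]=[N-:2]>>Fc1ccc[n:1]2[n:2][n:6][n:3][c:7]12`. As drawn, from left to right, this step is an azide-tetrazole ring closure.

What has to happen? You can read that off the drawing: N1-N2 forms, and nothing on the drawing breaks. The product carries a five-membered ring fused to the six-membered pyridine ring.

What would you forecast from these structures alone? One would expect the lone pair on N1 to attack N2. The forecaster judged N1 a modest nucleophile and N2 a moderate electrophile. The fluorine should draw electron density out of the ring and away from N1, and it should raise the barrier slightly. The forecaster reasoned that the new fused ring would more than pay for what the azide gives up. It expected the fluorine to push the balance back toward the azide, so it expected only a small release of energy.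

Now, how high is the climb? Barriers are counted from the reactant at its lowest located minimum; unless something else is named they are given in electronic energy, in the gas phase, at ωB97M-V/def2-TZVP//B3LYP-D3(BJ)/def2-SVP. For this closure the calculation finds a barrier of 20.4 kcal/mol in electronic energy above the reactant at its lowest located minimum at ωB97M-V/def2-TZVP//B3LYP-D3(BJ)/def2-SVP in the gas phase. As for the height of this saddle point, the blind forecast of 23.0 kcal/mol for the barrier in electronic energy above the reactant at its lowest located minimum at ωB97M-V/def2-TZVP//B3LYP-D3(BJ)/def2-SVP in the gas phase lies 2.6 kcal/mol over the calculated value.

But which number do you mean when you say "the barrier"? Take zero-point energy on board and next comes a barrier of 19.8 kcal/mol in electronic energy with zero-point energy above the reactant at its lowest located minimum at ωB97M-V/def2-TZVP//B3LYP-D3(BJ)/def2-SVP in the gas phase. Enthalpy then brings a barrier of 19.2 kcal/mol in enthalpy above the reactant at its lowest located minimum at ωB97M-V/def2-TZVP//B3LYP-D3(BJ)/def2-SVP in the gas phase. With free energy you arrive at a barrier of 20.7 kcal/mol in free energy (harmonic, 1 atm) above the reactant at its lowest located minimum at ωB97M-V/def2-TZVP//B3LYP-D3(BJ)/def2-SVP in the gas phase.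

What does the treatment of low modes after Grimme do? It gives each vibration an entropy between that of a harmonic oscillator and that of a free rotor, the softer the vibration the closer to the rotor, while the other terms stay harmonic. With that treatment you get a barrier of 20.5 kcal/mol in free energy (low modes after Grimme, 1 atm) above the reactant at its lowest located minimum at ωB97M-V/def2-TZVP//B3LYP-D3(BJ)/def2-SVP in the gas phase. The standard state comes next: the harmonic treatment reaches a barrier of 20.7 kcal/mol in free energy (harmonic, 1 M) above the reactant at its lowest located minimum at ωB97M-V/def2-TZVP//B3LYP-D3(BJ)/def2-SVP in the gas phase, and the low-mode treatment reaches a barrier of 20.5 kcal/mol in free energy (low modes after Grimme, 1 M) above the reactant at its lowest located minimum at ωB97M-V/def2-TZVP//B3LYP-D3(BJ)/def2-SVP in the gas phase.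

From where is all this counted? The end of the path itself offers a zero of its own, and from there you read a barrier of 20.4 kcal/mol in electronic energy above the minimum at the reactant end of the path at ωB97M-V/def2-TZVP//B3LYP-D3(BJ)/def2-SVP in the gas phase.

Where does the step lead? The path closes with a reaction energy in electronic energy between the minima at the two ends of the path at ωB97M-V/def2-TZVP//B3LYP-D3(BJ)/def2-SVP in the gas phase that comes to -3.5 kcal/mol. You can also quote a reaction energy in electronic energy between the separate, relaxed molecules of the two sides at ωB97M-V/def2-TZVP//B3LYP-D3(BJ)/def2-SVP in the gas phase that comes to -3.5 kcal/mol. The calculation also holds a reaction energy in electronic energy between the minima at the two ends of the path at B3LYP-D3(BJ)/def2-SVP in the gas phase that comes to 2.4 kcal/mol. The blind forecast of -2.0 kcal/mol for the reaction energy in electronic energy between the separate, relaxed molecules of the two sides at ωB97M-V/def2-TZVP//B3LYP-D3(BJ)/def2-SVP in the gas phase lies 1.5 kcal/mol over the calculated value and counts as a hit.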